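The bonds to be made in `CC(=O)[C:4]#[N+:7][O-:2].CC(=O)N[CH:5]=[CH2:6]>>CC(=O)N[C@@H:5]1[O:2][N:7]=[C:4](C(C)=O)[CH2:6]1` are C4-C6 and O2-C5. As drawn, from left to right, this step is a 1,3-dipolar cycloaddition of a nitrile oxide to an alkene. The nitrile oxide `CC(=O)[C:4]#[N+:7][O-:2]` brings three reacting atoms in a chain: C4 is triply bonded to N7, N7 carries the formal positive charge, and O2, singly bonded to N7, carries the formal negative charge. C4 also bears an acetyl group, attached through its carbonyl carbon. The alkene `[CH2:6]=[CH:5]NC(C)=O` is a vinyl group on the nitrogen of an acetamide. C5 is the alkene carbon that bears this nitrogen and one hydrogen; C6 is the terminal methylene end, with two hydrogens. The amide nitrogen keeps its hydrogen and its acetyl group in the step as drawn, and neither acetyl group has a bond that changes. The labels pair the ends of the two molecules: the carbon end of the nitrile oxide, C4, meets the methylene end, C6, and the oxygen end, O2, meets C5, the carbon that carries the amide nitrogen. C6-C5, a double bond in the alkene, drops to a single bond. C4-N7 is a triple bond in the nitrile oxide and a double bond in the product. At the saddle point the reacting atoms C4, N7, O2, C5 and C6 form a ring of five atoms. The product `CC(=O)N[C@H:5]1[CH2:6][C:4](C(C)=O)=[N:7][O:2]1` contains a new five-membered ring, closed by the two new bonds, and N7 and O2 carry formal charges of zero in it. In this ring C4 bears the acetyl group and C6 is a methylene group. C5 bears the amide nitrogen, one hydrogen and O2, and it is drawn as a stereocentre. The geometries come from B3LYP-D3(BJ)/def2-SVP; the barriers, electronic energies in the gas phase, count from the separated molecules. The barrier of this step: 12.9 kcal/mol at B3LYP/def2-SVP; 5.2 kcal/mol at B3LYP-D3(BJ)/def2-SVP; the move, -7.7 kcal/mol. For that change the class's median is -7.7 kcal/mol over 1,453 steps computed alike; eight of ten lie between -9.1 kcal/mol and -6.3 kcal/mol; this step lies inside that span. In eight of ten or more of these steps the class's median, added to the barrier at B3LYP/def2-SVP, gave the barrier at B3LYP-D3(BJ)/def2-SVP to within 1.4 kcal/mol: on a next step of the class computed alike allow for that much. For this step too the sum came within the allowance: 5.2 kcal/mol, 0.0 kcal/mol from its barrier at B3LYP-D3(BJ)/def2-SVP.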